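`[NH:8]=[NH:9].CC(C)OC[C:4]#[CH:6]`

Start with what sits on the two carbons of the triple bond. C4, the inner alkyne carbon, carries a methylene group, and that methylene is joined to an ether oxygen, which in turn carries an isopropyl group. C6, the other alkyne carbon, is the end of the chain and carries one hydrogen of its own. So the triple bond has a hydrogen on one side and, on the other, a methylene with the isopropoxy group attached to it. The molecule is isopropyl propargyl ether, `C#CCOC(C)C`, and with its reacting atoms labelled it reads `CC(C)OC[C:4]#[CH:6]`.

The other reactant is diimide, `N=N`, labelled `[NH:8]=[NH:9]`. It is a small molecule: two nitrogens, N8 and N9, joined by a double bond, with one hydrogen on each. H8 sits on N8 and H9 sits on N9.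

As drawn, the reaction hands both of those hydrogens across to the alkyne: `[NH:8]=[NH:9].CC(C)OC[C:4]#[CH:6]>>CC(C)OC[CH:4]=[CH2:6].[N:8]#[N:9]`. H8 moves from nitrogen to the end carbon, which means H8-N8 breaks and H8-C6 forms. H9 moves from the other nitrogen to the inner carbon, which means N9-H9 breaks and H9-C4 forms. All of this is drawn as one step, in which C6-C4 drops to a double bond and N8-N9 becomes a triple bond.

The products are allyl isopropyl ether, `C=CCOC(C)C`, labelled `CC(C)OC[CH:4]=[CH2:6]`, and dinitrogen, `[N:8]#[N:9]`. In the ether, C6 is now a terminal methylene carrying the former H8, and C4 carries the former H9 alongside the original methylene. The ether oxygen and the isopropyl group stay on that methylene, as they were in the alkyne. The nitrogen pair ends up as free dinitrogen, with both of its hydrogens handed over to the carbon chain.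

For this reaction's class there is a card, counted over 43 reactions that we computed ourselves; as drawn, each is a diimide reduction of an alkyne, and each has a path that joins its two ends; all of them pair diimide in its cis form with ethyne or another terminal alkyne. At ωB97M-V/def2-TZVP//B3LYP-D3(BJ)/def2-SVP in the gas phase, all energies are electronic; a barrier counts from the separated molecules. On the card the middle eight tenths of the barriers run from 2.1 kcal/mol to 3.9 kcal/mol, around a median of 3.4 kcal/mol. With each member left out in turn, the median of the others misses its barrier by 0.6 kcal/mol on the mean and comes within two kcal/mol for 95% of them. Left out in its turn, this reaction is given 3.4 kcal/mol. Computed for this reaction itself, the barrier is 2.2 kcal/mol. Against the card's middle eight tenths this barrier lies at the span's lower edge. At 1.2 kcal/mol too high, the estimate's miss is larger than the card's mean error of 0.6 kcal/mol. At the saddle point, for H8-C6 the card's middle eight tenths run from 1.67 Å to 1.75 Å, the card's estimate is 1.72 Å, the calculated length 1.74 Å; for H9-C4 the card's middle eight tenths run from 1.72 Å to 1.78 Å, the card's estimate is 1.75 Å, the calculated length 1.76 Å; for H8-N8 the card's middle eight tenths run from 1.11 Å to 1.13 Å, the card's estimate is 1.11 Å, the calculated length 1.11 Å; for N9-H9 the card's middle eight tenths run from 1.10 Å to 1.11 Å, the card's estimate is 1.11 Å, the calculated length 1.11 Å. Judged by how far the bond changes have come, the transition state is early.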